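Which groups sit on or next to the reacting atoms in `CO[B:2](OC)[C@@H:8]1[CH:9]=[CH:5][CH:7]=[C:1]1C#N>>CO[B:2](OC)[C@:1]1(C#N)[CH:8]=[CH:9][CH:5]=[CH:7]1`? C8 is the one saturated carbon of the five-membered ring of the reactant, and it bears a hydrogen and the dimethoxyboryl group, attached through boron B2. C1, its ring neighbour, bears the cyano group and no hydrogen.

The step drawn here, read from left to right, is a [1,5]-sigmatropic shift of a boryl group around a cyclopentadiene ring.

How are the ring bonds drawn in the reactant? From C8 the ring runs through C9, C5, C7 and C1 and back to C8. C5-C9 and C1-C7 are double bonds, linked by the single bond C7-C5, and C8-C9 is a single bond.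

Which bonds change? B2-C8 breaks and B2-C1 forms in the same step, and boron passes from C8 to its neighbour C1. In the ring, C8-C9 rises to a double bond, C7-C5 rises to a double bond, C5-C9 drops to a single bond and C1-C7 drops to a single bond.

What is new in the product? C1 is now the saturated ring carbon, bearing the dimethoxyboryl group and the cyano group on one atom, and C8 is a doubly bonded ring carbon with its hydrogen.

Counted from the reactant at its lowest located minimum: electronic energies, gas phase, geometries from B3LYP-D3(BJ)/def2-SVP throughout.

At M06-2X/def2-TZVP this step's barrier is 17.2 kcal/mol, at ωB97M-V/def2-TZVP 18.3 kcal/mol: a move by +1.1 kcal/mol.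

Eight of ten of the 61 steps of its class computed alike show a move between 0.0 kcal/mol and +1.3 kcal/mol, with a median of +0.7 kcal/mol: this step lies inside that span.

What carries over to a next step computed alike is the barrier at M06-2X/def2-TZVP plus the class's median, with an allowance of 0.7 kcal/mol, as an estimate of the barrier at ωB97M-V/def2-TZVP: the sum lay that near in eight of ten or more of the steps counted.

With nothing added this step's barriers at M06-2X/def2-TZVP and at ωB97M-V/def2-TZVP lie 1.1 kcal/mol apart; once the median is added the distance is 0.4 kcal/mol (the sum: 17.9 kcal/mol): within the allowance.

None of the 61 steps counted is this step.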